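Groups at the reacting atoms, as drawn: `[CH:6]#[N+:1][CH2-:2].CO[C:8](C)=[CH2:3]>>CO[C@@:8]1(C)[CH:6]=[N:1][CH2:2][CH2:3]1`. On the alkene `CO[C:8](C)=[CH2:3]`, C8 carries a methoxy group and a methyl group, while C3 is a bare methylene end. In `[CH:6]#[N+:1][CH2-:2]`, C6 carries one hydrogen and C2 is a methylene end with the formal negative charge; N1 stands between them with the formal positive charge. The step drawn here, read from left to right, is a 1,3-dipolar cycloaddition of a nitrile ylide to an alkene. The product `CO[C@@:8]1(C)[CH:6]=[N:1][CH2:2][CH2:3]1` is a neutral five-membered ring with one nitrogen in it. New on the product side are the bonds C6-C8 and C2-C3, which join the two end carbons of the nitrile ylide to the two alkene carbons. No drawn bond is gone outright: C8-C3 drops to a single bond, and the carbon-nitrogen triple bond of the nitrile ylide is drawn double in the product. C8 is the one stereocentre drawn. Reaction energies are differences between the separate, relaxed molecules of the two sides; one set of geometries, optimised at B3LYP-D3(BJ)/def2-SVP, serves both levels; the comparison is of electronic energies in the gas phase. The reaction energy of this step is -56.2 kcal/mol at B3LYP/def2-SVP, -62.8 kcal/mol at B3LYP-D3(BJ)/def2-SVP; the shift is -6.6 kcal/mol. In this class, with 262 steps counted, the median shift is -7.4 kcal/mol and eight of ten fall between -9.0 kcal/mol and -6.1 kcal/mol; this step is among those counted and lies inside that span. With a further step of this class in hand, take 7.4 kcal/mol off the value at B3LYP/def2-SVP, and the result estimates its reaction energy at B3LYP-D3(BJ)/def2-SVP, usually to within 1.6 kcal/mol (how far the span above reaches from its median); the margin is on the shift between the two levels alone, not on how accurate either level is. For this step the rule yields -56.2 kcal/mol less 7.4 kcal/mol, that is -63.6 kcal/mol; the calculation at B3LYP-D3(BJ)/def2-SVP has -62.8 kcal/mol, 0.8 kcal/mol away, inside the margin.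

How often such an estimate holds was counted on some computed cases of the class; for further cases it may hold less often.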